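Student: In `O=[N+]([O-])c1ccc([C:1]#[N+:2][O-:5])cc1.COC(=O)[C:9]#[C:7]C(F)(F)F>>COC(=O)[c:9]1[c:1](-c2ccc([N+](=O)[O-])cc2)[n:2][o:5][c:7]1C(F)(F)F`, which bonds have to be made, which others are involved, and between which atoms?

Tutor: Two bonds have to be made, C1-C9 and O5-C7.

The step drawn here, read from left to right, is a 1,3-dipolar cycloaddition of a nitrile oxide to an alkyne.

C1-C9 forms between the nitrile oxide carbon and the alkyne carbon that bears the ester group, and O5-C7 forms between the nitrile oxide oxygen and the alkyne carbon that bears the trifluoromethyl group. No bond is marked as broken, and three existing bonds keep their atoms: C1-N2 and C9-C7 are drawn as triple bonds on the left and stand as ring bonds on the right, while N2-O5 is drawn as a single link on both sides.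

Now take the two molecules in turn. The left-hand molecule holds the chain C1, N2, O5, with a triple bond between C1 and N2, a single link between N2 and O5, a formal positive charge on N2 and a formal negative charge on O5. C1 carries a six-membered benzene ring, and that ring bears a nitro group para to C1. The second molecule is an alkyne with no hydrogen on either end. C9 carries a methyl ester group, attached through its carbonyl carbon, and C7 carries a trifluoromethyl group with its three fluorine atoms.

What is new in the product is a five-membered isoxazole ring, running C1, N2, O5, C7, C9, in which the formal charges on N2 and O5 are gone. The nitrophenyl group stays on C1, the ester group on C9 and the trifluoromethyl group on C7.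

Both barriers count from the separated molecules, at B3LYP-D3(BJ)/def2-SVP in the gas phase, with geometries and harmonic frequencies of that level; in this class two molecules meet at the saddle point. The energy that vibrations keep at absolute zero, the zero-point energy, differs between starting point and saddle point: that difference is added. A correction of +0.4 kcal/mol leads from 5.0 kcal/mol in electronic energy to 5.4 kcal/mol with zero-point energy. In the 118 reactions counted for this class the median correction is +0.6 kcal/mol, four in five from +0.3 kcal/mol to +1.0 kcal/mol. For a further reaction of the class: its electronic barrier plus 0.6 kcal/mol, margin 0.4 kcal/mol: enough in at least four of five counted reactions. Here: 5.6 kcal/mol by the sum, 5.4 kcal/mol by the calculation: 0.2 kcal/mol apart, inside the margin.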